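`CC(=O)OCc1cc[c:9](-[c:5]2[n:6][o:3][c:7](=O)[o:1]2)cn1`

Study notes, read off the drawing: on C9 of a pyridine ring sits a dioxazolone ring, bonded through its C5, and the ring carbon across from C9, itself next to the ring nitrogen, bears an acetoxymethyl group: `CC(=O)OCc1cc[c:9](-[c:5]2[n:6][o:3][c:7](=O)[o:1]2)cn1>>CC(=O)OCc1cc[c:9]([N:6]=[C:5]=[O:1])cn1.O=[C:7]=[O:3]`. The step drawn here, read from left to right, is a loss of carbon dioxide from a dioxazolone to an isocyanate (the Lossen type).

The dioxazolone ring has five atoms, in this order round the ring: C5, N6, O3, C7, O1. C5 bears the pyridine carbon C9 and has a double bond to N6 and a single bond to O1. N6 has O3 as its other neighbour. C7 is a carbonyl carbon with an unlabelled oxygen outside the ring, and it stands between O3 and O1, with a single bond to each. The two neighbours of C9 in the pyridine are plain ring carbons bearing hydrogen, one of them bonded to the ring nitrogen. The acetoxymethyl group and the ring nitrogen are spectators: none of their bonds is among those that change.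

Three bonds break in this step: C9-C5, N6-O3 and C7-O1. One new bond forms, C9-N6. Breaking N6-O3 and C7-O1 opens the dioxazolone ring at two places, and breaking C9-C5 takes the pyridine off C5. New in the products: C9 now bears N6, and C5-O1 rises to a double bond, which gives the isocyanate group on the pyridine. O3-C7 rises to a double bond as well, and C7 leaves with O3 and its carbonyl oxygen as a free molecule of carbon dioxide.

Electronic energies in the gas phase, barriers from the reactant at its lowest located minimum; both levels on geometries from B3LYP-D3(BJ)/def2-SVP. -4.7 kcal/mol: by so much this step's barrier moves from M06-2X/def2-TZVP, 49.4 kcal/mol, to ωB97M-V/def2-TZVP, 44.7 kcal/mol. Of its class 132 steps are computed alike: for them that move has a median of -4.2 kcal/mol, and eight of ten lie between -4.8 kcal/mol and -3.6 kcal/mol: this step lies inside that span. Add the class's median to a barrier at M06-2X/def2-TZVP: in eight of ten or more of these steps the sum lay within 0.6 kcal/mol of the barrier at ωB97M-V/def2-TZVP; on a next step of the class allow for as much. On this step itself 49.4 kcal/mol with the median added gives 45.2 kcal/mol, 0.5 kcal/mol from the 44.7 kcal/mol at ωB97M-V/def2-TZVP: within that allowance.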